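In `Cc1ccc([C:4]2=[CH:9][O:3][C:2]2(C)C)cc1>>Cc1ccc([C:4]([CH:9]=[O:3])=[C:2](C)C)cc1`, two methyl groups sit on C2, a para-tolyl group sits on C4, and C9 carries one hydrogen. O3 stands between C2 and C9 and bears no substituent. The reactant is a neutral molecule with a four-membered ring made of C2, O3, C9 and C4, in which C9 and C4 are joined by a double bond and the other three ring bonds are drawn single. C2 is a saturated ring carbon with no hydrogen on it, and it is bonded to C4, the ring carbon that holds the aromatic ring. The para position of that aromatic ring carries a further methyl group. In the step as drawn one bond breaks and none forms between atoms that were apart: O3-C2 breaks, and the four-membered ring opens to a chain. O3-C9 rises to a double bond, which makes C9 the carbon of an aldehyde group with O3 as its oxygen. C4-C2 rises to a double bond, and C9-C4 drops to a single bond, which leaves C2 and C4 as the two carbons of a new alkene. The numbers of 58 reactions of our own computing, each, as drawn, a four-electron ring opening of a 2H-oxete, stand together on a card (a summary in numbers, counted over reactions of one class) of this reaction's class; these reactions all start from 2H-oxete, 3-methyl-2H-oxete, or a 2,2-dimethyl-2H-oxete with a group at position 3. All energies here are electronic, at ωB97M-V/def2-TZVP//B3LYP-D3(BJ)/def2-SVP in the gas phase, and a barrier is measured from the minimum at the reactant end of the path. The barriers on the card centre on a median of 27.9 kcal/mol and, for eight of ten, stay between 25.6 kcal/mol and 30.1 kcal/mol. Estimating each member by the median of all the others gives a mean absolute error of 1.4 kcal/mol, and 76% of the members come out within two kcal/mol. Made without this reaction, the estimate is 27.9 kcal/mol. The calculation on this reaction itself puts the barrier at 28.4 kcal/mol. This barrier lies inside the span in which eight of ten of the card's barriers lie. At 0.5 kcal/mol too low, the estimate's miss is smaller than the card's mean error of 1.4 kcal/mol. At the saddle point, for O3-C2 the card's middle eight tenths run from 2.06 Å to 2.12 Å, the card's estimate is 2.09 Å, the calculated length 2.08 Å.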